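`C/[N+:7]([CH2-:3])=[CH:5]/C#N.CCO[C:2]#[CH:1]`

Let us start with what stands on the board. The dipole is `[CH2-:3]/[N+:7](C)=[CH:5]\C#N`: N7 carries a methylene end, C3, and on its other side C5, which bears the cyano group. Its partner is a terminal alkyne, and the one group we change sits on C2, directly on an atom that gains a bond. That group is ethoxy in `[CH:1]#[C:2]OCC` and methyl in `[CH:1]#[C:2]C`. C3-C2 and C5-C1 are the new bonds. The ethoxy product, `CCOC1=C[C@H](C#N)N(C)C1`, is drawn with a five-membered ring.

What would we look for from the structures alone? The forecaster reasoned that the oxygen lone pair of the ethoxy group would polarize the triple bond strongly, leaving C1 electron rich and C2 electron poor. The forecaster thought the ethoxy group would also raise the filled orbital of the alkyne and make it easier to bend. The forecaster reasoned that a methyl group would polarize the triple bond only weakly and leave the orbital gap larger. The forecaster expected the ethoxy member to have the lower barrier, and it expected a gap of a definite size.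

Energies are given in electronic energy at ωB97M-V/def2-TZVP//B3LYP-D3(BJ)/def2-SVP in the gas phase, unless something else is named, and a barrier is counted from the separated molecules. The blind forecast that the ethoxy member would have the lower barrier holds: the barrier in electronic energy above the separated molecules at ωB97M-V/def2-TZVP//B3LYP-D3(BJ)/def2-SVP in the gas phase for the methyl member, 5.7 kcal/mol, is higher than that for the ethoxy member, 3.2 kcal/mol. On the size of the gap, the blind forecast of 3.0 kcal/mol for the gap by which the ethoxy member would lie below the other, both barriers taken in electronic energy above the separated molecules at ωB97M-V/def2-TZVP//B3LYP-D3(BJ)/def2-SVP in the gas phase, came out 0.5 kcal/mol too large, which counts as a hit. In the calculation, the barrier in electronic energy above the separated molecules at ωB97M-V/def2-TZVP//B3LYP-D3(BJ)/def2-SVP in the gas phase of the ethoxy member lies 2.5 kcal/mol below that of the methyl member. We can also read the barriers off the geometry step, where the barrier in electronic energy above the separated molecules at B3LYP-D3(BJ)/def2-SVP in the gas phase for the ethoxy member, 0.9 kcal/mol, is lower than that for the methyl member, 3.4 kcal/mol. And where does each reaction end? The reaction energy in electronic energy between the separate, relaxed molecules of the two sides at ωB97M-V/def2-TZVP//B3LYP-D3(BJ)/def2-SVP in the gas phase for the ethoxy member, -87.8 kcal/mol, is lower than that for the methyl member, -75.9 kcal/mol.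

Now we open the transition state of each member. By bond order is meant the Wiberg bond order in the IAO basis, by charge the IAO charge, at B3LYP-D3(BJ)/def2-SVP. The transition state is early in both members. The group sits on C2. The next bond to ask about is C3-C2, and then C5-C1. Here the calculation finds that the two members are about the same in the share of its change in bond order that C5-C1 has made, the share of its change in bond order that C3-C2 has made, the charge on C5 and the charge on C3, all at the transition state. Within the methyl member, C3-C2 and C5-C1 are about equally far along at the transition state of the methyl member.

We still have the two alkyne carbons on the board. On C2, the atom that bears the group, the charge on C2 at the transition state of the methyl member, -0.05 e, is more negative than that at the transition state of the ethoxy member, 0.12 e. On its neighbour C1, the charge on C1 at the transition state of the methyl member, -0.25 e, is more positive than that at the transition state of the ethoxy member, -0.35 e.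

Does the charge on C1 go along with the barrier in this pair?

In this pair the lower barrier in electronic energy above the separated molecules at ωB97M-V/def2-TZVP//B3LYP-D3(BJ)/def2-SVP in the gas phase goes with the more negative charge on C1 at the transition state.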